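The forecaster thought at once of the four-membered lactone ring in `O=[C:4]1[CH2:9][C@:8](c2ccoc2)(C(F)(F)F)[O:6]1>>O=[C:4]=[O:6].FC(F)(F)[C:8](c1ccoc1)=[CH2:9]`. As drawn, from left to right, this step is a loss of carbon dioxide from a beta-lactone ([2+2] cycloreversion to an alkene). The ring is made of O6, C4, C9 and C8. C4 carries the carbonyl oxygen outside the ring, C9 is a methylene carbon, and C8 bears a furyl ring and a trifluoromethyl group. C9-C4 and C8-O6 break, while C9-C8 and O6-C4 each rise to a double bond. One molecule goes in and two come out: C4 leaves with both its oxygens as carbon dioxide, and C8 and C9 end up as the alkene carbons. As drawn, the furyl ring and the trifluoromethyl group keep all their own bonds.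

The forecaster reasoned that C8-O6 would stretch furthest and leave positive character on C8. It expected negative character on the fragment holding C4 and its two oxygens. C9-C4 was thought to trail behind. The forecaster argued that the furyl ring could spread a developing cation on C8 through its pi system. The forecaster assumed that the trifluoromethyl group would pull the opposite way by induction. It concluded that the two effects should partly cancel and that C9 would contribute little. The forecaster judged that the barrier would lie under that of a plain alkyl lactone and over that of a purely aryl-stabilised one. For the geometry, the forecaster pictured the carbon-oxygen bond stretched well past a single bond and the carbon-carbon bond only moderately lengthened. It reasoned that the reaction would cost energy overall and that the ring would be largely open at the saddle point. The forecaster concluded that the transition state would be central.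

On to the computed path. The path has a single stage, and its saddle carries a single imaginary frequency of 745i cm-1. Inside that mode, of the stretching of the two breaking bonds in the imaginary mode, C9-C4 makes up 73%.

Carbon-oxygen bond of the ring: the optimised structures give C8-O6 measuring 1.46 Å at the reactant end of the path and C8-O6 measuring 2.24 Å at the transition state. The forecast of 2.10 Å for C8-O6 came out 0.14 Å too short, which counts as a hit. For the carbon-carbon bond that breaks, the pair is C9-C4 measuring 1.52 Å at the reactant end of the path and C9-C4 measuring 1.72 Å at the transition state. The forecast of 1.85 Å for C9-C4 came out 0.13 Å too long, which counts as a hit.

Now energies. For these notes, unless something else is named, an energy here is an electronic energy at ωB97X-D/def2-SVP on geometries from B3LYP-D3(BJ)/def2-SVP in the gas phase, and a barrier is counted from the minimum at the reactant end of the path. How high is the climb from the lactone? On the geometries optimised at B3LYP-D3(BJ)/def2-SVP, the saddle point's and those of the minima on both sides, the barrier in electronic energy above the minimum at the reactant end of the path in the gas phase comes to 32.9 kcal/mol at B3LYP-D3(BJ)/def2-SVP, 32.7 kcal/mol at B3LYP/6-31G(d), 31.9 kcal/mol at B3LYP-D3(BJ)/6-31G(d), 38.5 kcal/mol at PBE0-D3(BJ)/def2-SVP and 42.3 kcal/mol at ωB97X-D/def2-SVP. The blind forecast of 38.0 kcal/mol for the barrier in electronic energy above the minimum at the reactant end of the path at ωB97X-D/def2-SVP//B3LYP-D3(BJ)/def2-SVP in the gas phase came out 4.3 kcal/mol too low. For the whole step the calculation has a reaction energy in electronic energy between the minima at the two ends of the path at ωB97X-D/def2-SVP//B3LYP-D3(BJ)/def2-SVP in the gas phase that comes to -11.8 kcal/mol. At this level the step is downhill, so the forecast that the reaction would cost energy overall does not hold.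

Continuum solvent is worth keeping for later. Going from the gas phase to a conductor-like polarizable continuum model of toluene at B3LYP-D3(BJ)/def2-SVP, in electronic energy, lowers the barrier, counted from the reactant at its lowest located minimum, by 2.9 kcal/mol. In the other model, going from the gas phase to the SMD (solvation model based on density) continuum model of toluene at B3LYP-D3(BJ)/def2-SVP, in electronic energy, lowers the barrier, counted from the reactant at its lowest located minimum, by 2.4 kcal/mol. With the polar medium, going from the gas phase to a conductor-like polarizable continuum model of acetonitrile at B3LYP-D3(BJ)/def2-SVP, in electronic energy, lowers the barrier, counted from the reactant at its lowest located minimum, by 5.6 kcal/mol. And in its counterpart, going from the gas phase to the SMD (solvation model based on density) continuum model of acetonitrile at B3LYP-D3(BJ)/def2-SVP, in electronic energy, lowers the barrier, counted from the reactant at its lowest located minimum, by 5.1 kcal/mol.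

Remaining question: how far have the bonds come? For that, the bond orders are of Wiberg's kind, in the IAO basis and the charges are IAO charges, at B3LYP-D3(BJ)/def2-SVP. The ring atoms come in pairs of charges. One carbon has C8 with a charge of 0.18 e at the reactant end of the path and C8 with a charge of 0.15 e at the transition state. The ring oxygen has O6 with a charge of -0.36 e at the reactant end of the path and O6 with a charge of -0.53 e at the transition state. The carbonyl carbon has C4 with a charge of 0.53 e at the reactant end of the path and C4 with a charge of 0.57 e at the transition state. The methylene carbon has C9 with a charge of -0.33 e at the reactant end of the path and C9 with a charge of -0.36 e at the transition state.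

The two breaking bonds carry a bond order of 0.63 for C9-C4 and a bond order of 0.15 for C8-O6. The other two ring bonds stand at a bond order of 1.19 for C9-C8 and a bond order of 1.48 for O6-C4. Counted as progress, C9-C4 has covered 34% of the way to its product bond order, and C8-O6 has covered 83% of the way to its product bond order. The two breaking bonds have made 58% of their change in bond order on average, with a synchronicity of 0.58 at the transition state. The blind forecast that the transition state would be central holds: this is a central transition state.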